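As drawn in `C[n:1]1[n:6][n:5][c:2](-c2ccccc2Br)[n:9]1>>C[N-:1][N+:9]#[C:2]c1ccccc1Br.[N:6]#[N:5]`, a methyl group sits on N1 and a phenyl ring sits on C2, and that ring carries a bromine atom on the carbon next to the one bonded to C2. As drawn, from left to right, this step is a loss of dinitrogen from a 2,5-disubstituted tetrazole to a nitrile imine.

The reactant `C[n:1]1[n:6][n:5][c:2](-c2ccccc2Br)[n:9]1` holds one five-membered ring of four nitrogen atoms and one carbon atom. Going round this ring, N1 is bonded to N6 and to N9, N6 to N5, N5 to C2, and C2 to N9. N5, N6 and N9 carry no substituent and no hydrogen. The two substituted ring atoms, N1 and C2, are not bonded to each other: N9 stands between them on one side of the ring, N6 and N5 on the other. The methyl carbon, the phenyl ring and its bromine atom lie outside the bonds that change.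

Two bonds break, C2-N5 and N1-N6. These are the two ring bonds that tie the pair N5 and N6 to the rest of the ring, so that pair departs as one molecule, dinitrogen `[N:6]#[N:5]`, in which N6-N5 is drawn as a triple bond. No bond forms between atoms that were unbonded in the reactant. In the other product, `C[N-:1][N+:9]#[C:2]c1ccccc1Br`, the ring is gone and N1, N9 and C2 make an open chain. C2-N9 is drawn there as a triple bond, N9 bears a formal positive charge, and N1 bears a formal negative charge beside its methyl group.

Geometries from B3LYP-D3(BJ)/def2-SVP; on them electronic energies in the gas phase, barriers from the reactant at its lowest located minimum. -0.3 kcal/mol: by so much this step's barrier moves from B3LYP/def2-SVP, 41.9 kcal/mol, to B3LYP-D3(BJ)/def2-SVP, 41.6 kcal/mol. The class's own record, 125 steps computed alike: a median move of 0.0 kcal/mol, eight of ten from -0.5 kcal/mol to +0.2 kcal/mol: this step lies inside that span. Between B3LYP/def2-SVP and B3LYP-D3(BJ)/def2-SVP the class's median move is small, 0.0 kcal/mol: on a next step of this class computed alike it is the allowance that counts: 0.5 kcal/mol around the barrier at B3LYP/def2-SVP with the median added, as in eight of ten or more of these steps. This step's own sum, 41.9 kcal/mol, misses its barrier at B3LYP-D3(BJ)/def2-SVP by 0.3 kcal/mol: within the allowance.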